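`C[C:8](=O)[O:1]/[C:4](C)=[CH:2]\[C:5](C1CCC1)=[O:9]`

The acetyl group is attached through its carbonyl carbon C8 to O1, and O1 is joined to C4, which also carries a methyl group. C4 is double-bonded to C2, a CH that links it to C5. C5 bears a cyclobutyl ring and is double-bonded to the ketone oxygen O9. The reaction as drawn is `C[C:8](=O)[O:1]/[C:4](C)=[CH:2]\[C:5](C1CCC1)=[O:9]>>C[C:8](=O)[O:9]/[C:5](C1CCC1)=[CH:2]\[C:4](C)=[O:1]`.

As drawn, from left to right, this step is a 1,5-shift of an acyl group between the two oxygens of an enol ester of a 1,3-dicarbonyl compound.

As drawn, O9-C8 forms and O1-C8 breaks. C5-C2 rises to a double bond and C4-O1 rises to a double bond. O9-C5 drops to a single bond and C2-C4 drops to a single bond.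

The forecaster reasoned that O9 would attack C8 as a nucleophilic oxygen at an electrophilic carbonyl carbon. It reasoned that O9 must add to C8 before O1 could depart, so O9-C8 should change ahead of O1-C8. The forecaster pictured a single transition state with C8 bridged by both O1 and O9, and it concluded that the path would run in one stage. The forecaster judged the methyl group on C4 and the cyclobutyl ring on C5 to be alkyl donors of similar strength, so the reaction should be close to thermoneutral. Such nearly matched ends should place the transition state midway between reactant and product. The forecaster argued that the shift would distort the conjugated system and give up part of the conjugation of the ester group, and it inferred its barrier from that cost.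

Energies are given in electronic energy at B3LYP-D3(BJ)/def2-SVP in the gas phase, unless something else is named, and a barrier is counted from the minimum at the reactant end of the path. Bond orders are Wiberg bond orders in the IAO basis. Along the path the atoms to watch are C8, O1 and O9. 1% into the stretch of the path in which the bonds change, the electronic energy at B3LYP-D3(BJ)/def2-SVP in the gas phase stands at 2.2 kcal/mol above the minimum at the reactant end of the path; O9-C8 is 2.37 Å long (bond order 0.06), O1-C8 is 1.41 Å long (0.91).

How high does the path reach? The calculation gives a 12.1 kcal/mol barrier in electronic energy above the minimum at the reactant end of the path at B3LYP-D3(BJ)/def2-SVP in the gas phase. Beside it stands a 13.9 kcal/mol barrier in electronic energy above the minimum at the reactant end of the path at ωB97M-V/def2-TZVP//B3LYP-D3(BJ)/def2-SVP in the gas phase. On the height of the climb, the blind forecast of 28.0 kcal/mol for the barrier in electronic energy above the minimum at the reactant end of the path at B3LYP-D3(BJ)/def2-SVP in the gas phase came out 15.9 kcal/mol too high.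

Where does the transition state lie? The transition state comes at 52% of the stretch of the path in which the bonds change. Around C8, 52% into the stretch of the path in which the bonds change, the electronic energy at B3LYP-D3(BJ)/def2-SVP in the gas phase stands at 12.1 kcal/mol above the minimum at the reactant end of the path; O9-C8 is 1.74 Å long (bond order 0.48), O1-C8 is 1.74 Å long (0.48). The point at 52% of that stretch is not the path's end: its energy stands 12.2 kcal/mol above the minimum at the product end of the path. The step carries a -0.1 kcal/mol reaction energy in electronic energy between the minima at the two ends of the path at B3LYP-D3(BJ)/def2-SVP in the gas phase. The blind forecast that the transition state would be central holds: judged by how far the bond changes have come, the transition state is central.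

Do the two bonds at C8 change together or one after the other? The forecast that O9-C8 would change before O1-C8 along the path does not hold: along the path O1-C8 and O9-C8 change together. As for the profile, the forecast that the path would run in one stage holds: the path has a single stage.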